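Writing the step on the board, `CC(=O)[C@:8](C1CC1)([C:3](=[O:1])[O-:6])[N+:7](=O)[O-]>>CC(=O)[C:8](C1CC1)=[N+:7]([O-])[O-].[C:3](=[O:1])=[O:6]`, we see one bond that has to break, C3-C8, and no pair of separate atoms that has to be joined.

The step drawn here, read from left to right, is a loss of carbon dioxide from a nitroacetate anion.

Let us take our time over the labels. C8 carries four groups on the left: the acetyl group, the three-membered ring, the nitro nitrogen N7 and the carboxylate carbon C3. C3 is joined to C8 and to its two oxygens, O1 and O6, and O6 is drawn with the negative charge. C8 is drawn as a stereocentre on the left, and on the right it has three neighbours. C8-N7 rises to a double bond, and the double bond from N7 to oxygen drops to a single bond. O6-C3 rises to a double bond. On the right, N7 carries two negatively charged oxygens, and C3 stands with O1 and O6 alone, as carbon dioxide, a separate molecule. We count a single negative net charge on each side of the arrow, and on the right it belongs to the fragment that holds C8. The transition state is s-trans: the non-reacting carbonyl group on C8 has its oxygen on the side of its bond to C8 away from the forming double bond C8-N7.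

Now we fix what our numbers mean. Unless the sentence names something else, read every energy as electronic energy at B3LYP-D3(BJ)/ma-def2-SVP (with p functions on hydrogen) in a conductor-like polarizable continuum model of water and every barrier as measured from the minimum at the reactant end of the path; the geometries were optimised in that medium too. The bond orders are of Wiberg's kind, in the IAO basis. Along the path the bonds change in one stage.

Our eye goes to C3-C8: at 1% of the stretch of the path in which the bonds change, the electronic energy at B3LYP-D3(BJ)/ma-def2-SVP (with p functions on hydrogen) in a conductor-like polarizable continuum model of water is 2.6 kcal/mol above the minimum at the reactant end of the path, with C3-C8 at 1.65 Å (bond order 0.77).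

How high is the climb to the transition state? The calculation gives a 7.3 kcal/mol barrier at B3LYP-D3(BJ)/ma-def2-SVP (with p functions on hydrogen) in a conductor-like polarizable continuum model of water, in electronic energy, above the minimum at the reactant end of the path. Beside it stands an 11.0 kcal/mol barrier at ωB97M-V/def2-TZVP//B3LYP-D3(BJ)/ma-def2-SVP (with p functions on hydrogen) in a conductor-like polarizable continuum model of water, in electronic energy, above the minimum at the reactant end of the path.

Where does the transition state lie? 54% of the stretch of the path in which the bonds change lies before the transition state.

How far has the breaking bond come there? Early or late is judged here by the bond order: the breaking bond has come 55% of its way at the transition state (early under 40%, late over 60%), which makes it central; the place on the way, in per cent of the stretch, is a second measure.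

Where along the stretch does C3-C8 reach the midpoint of its change? C3-C8 has made half of its change by 50% of the stretch of the path in which the bonds change.

We return to C3-C8 once the transition state is crossed: at 98% of the stretch of the path in which the bonds change, the electronic energy at B3LYP-D3(BJ)/ma-def2-SVP (with p functions on hydrogen) in a conductor-like polarizable continuum model of water is 1.8 kcal/mol above the minimum at the reactant end of the path, with C3-C8 at 2.56 Å (bond order 0.05).

The point at 98% of that stretch is not the path's end: its energy stands 6.8 kcal/mol above the minimum at the product end of the path.

The step comes out with a reaction energy of -5.0 kcal/mol at B3LYP-D3(BJ)/ma-def2-SVP (with p functions on hydrogen) in a conductor-like polarizable continuum model of water, in electronic energy, between the minima at the two ends of the path.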